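`C[C:3]1([CH3:8])C[N:7]1[CH3:2]`

Before any energy is quoted, what has to happen to the atoms? Three bonds are at stake. C2-H2 breaks, C3-C8 breaks, and C8-H2 forms. The reactant `C[C:3]1([CH3:8])C[N:7]1[CH3:2]` is a three-membered ring that holds N7 and C3. N7 carries the methyl group of C2, and C3 carries two methyl groups, one of them C8. H2 leaves C2 and goes to C8, and C8 leaves C3, so the two depart as methane, `[CH4:8]`. What stays is `C[C:3]1=[N+:7]([CH2-:2])C1`, drawn with a positive formal charge on N7 and a negative one on C2. The bond N7-C3, drawn single in the reactant, rises to a double bond in this product.

Which atoms take part at the saddle point? They are C2, H2, C8, C3 and N7, and at the saddle point they form a ring of five atoms.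

Now the sceptic's question: how high is the climb, and by whose account? A barrier means something only once its convention is fixed. For what comes next, the level is B3LYP-D3(BJ)/def2-SVP in the gas phase and the energies are given in electronic energy, unless something else is named; a barrier is counted from the minimum at the reactant end of the path. The calculation then gives a barrier of 91.4 kcal/mol in electronic energy above the minimum at the reactant end of the path at B3LYP-D3(BJ)/def2-SVP in the gas phase. And where does the path end? The calculation gives a reaction energy of 55.2 kcal/mol in electronic energy between the minima at the two ends of the path at B3LYP-D3(BJ)/def2-SVP in the gas phase.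

How much of this number belongs to the dispersion term? The same functional taken bare gives a barrier of 91.6 kcal/mol in electronic energy above the minimum at the reactant end of the path at B3LYP/def2-SVP//B3LYP-D3(BJ)/def2-SVP in the gas phase. By the calculation, at B3LYP-D3(BJ)/def2-SVP, in electronic energy, the D3(BJ) dispersion term moves the barrier, counted from the minimum at the reactant end of the path, by 0.2 kcal/mol, which counts as about the same. For the end of the path this functional gives a reaction energy of 53.0 kcal/mol in electronic energy between the minima at the two ends of the path at B3LYP/def2-SVP//B3LYP-D3(BJ)/def2-SVP in the gas phase.

What does a different functional with a different basis set make of the same saddle point and the same minima? The next calculation gives a barrier of 98.5 kcal/mol in electronic energy above the minimum at the reactant end of the path at M06-2X/def2-TZVP//B3LYP-D3(BJ)/def2-SVP in the gas phase. Set against the starting value, going from B3LYP-D3(BJ)/def2-SVP to M06-2X/def2-TZVP//B3LYP-D3(BJ)/def2-SVP, in electronic energy in the gas phase, raises the barrier, counted from the minimum at the reactant end of the path, by 7.1 kcal/mol. For the two ends of the path it gives a reaction energy of 61.1 kcal/mol in electronic energy between the minima at the two ends of the path at M06-2X/def2-TZVP//B3LYP-D3(BJ)/def2-SVP in the gas phase.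

One functional remains to be asked. What does it say of the climb? It gives a barrier of 99.3 kcal/mol in electronic energy above the minimum at the reactant end of the path at ωB97M-V/def2-TZVP//B3LYP-D3(BJ)/def2-SVP in the gas phase. For the end of the path it gives a reaction energy of 63.1 kcal/mol in electronic energy between the minima at the two ends of the path at ωB97M-V/def2-TZVP//B3LYP-D3(BJ)/def2-SVP in the gas phase. And how does its barrier stand against the value at the geometry's own level? By the calculation, going from B3LYP-D3(BJ)/def2-SVP to ωB97M-V/def2-TZVP//B3LYP-D3(BJ)/def2-SVP, in electronic energy in the gas phase, raises the barrier, counted from the minimum at the reactant end of the path, by 7.9 kcal/mol.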